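`C[C:1]1(C)[CH:8]=[CH:9][CH:7]=[C:3](C(F)(F)F)[S:6]1>>C[C:1](C)=[CH:8]/[CH:9]=[CH:7]\[C:3](C(F)(F)F)=[S:6]`

`CCO[C:3]1=[CH:7][CH:9]=[CH:8][C:1](C)(C)[S:6]1>>CCO[C:3](/[CH:7]=[CH:9]\[CH:8]=[C:1](C)C)=[S:6]`

The two reactions drawn here belong to one class: read from left to right, each is a six-electron ring opening of a 2H-thiopyran, in which the bond from sulfur to the saturated ring carbon breaks, to an open-chain thiocarbonyl compound with a cis middle double bond.

Both reactions keep the same ring skeleton and open it at the same bond. Each starting molecule is a six-membered ring of one sulfur and five carbons, running S6, C1, C8, C9, C7, C3 and back to S6. C1 is the saturated ring carbon and carries two methyl groups. S6-C1 is the one bond that breaks, and no new bond forms between atoms that were apart. The double bonds shift along the chain as drawn: S6-C3, C1-C8 and C9-C7 each rise to a double bond, while C8-C9 and C7-C3 each drop to a single bond. The one group that changes sits on C3: a trifluoromethyl group in the trifluoromethyl member, and an ethoxy group, attached through its oxygen, in the ethoxy member. C3 neither gains nor loses a neighbouring atom, and it stands next to S6, the atom that loses its bond to C1. Each product is an open chain with three parts: at one end, C3 double-bonded to S6 and still bearing the changed group; in the middle, the cis double bond C9-C7; at the other end, the double bond C1-C8, with both methyl groups on C1.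

At 1.0 kcal/mol or less a gap counts as too close to call; every barrier below is computed at B3LYP-D3(BJ)/def2-SVP in the gas phase; the geometries come from B3LYP-D3(BJ)/def2-SVP for both kinds of energy, the harmonic frequencies from the same level; a barrier means, for both members, the height above the reactant at its lowest located minimum; a free energy here means 298.15 K and an ideal gas at 1 atm for every molecule.

For the trifluoromethyl member the barrier in electronic energy is 24.7 kcal/mol, for the ethoxy member it is 16.4 kcal/mol, a gap of 8.3 kcal/mol with the ethoxy member as the lower.

In free energy the calculation gives 22.8 kcal/mol for the trifluoromethyl member and 15.3 kcal/mol for the ethoxy member; the gap is 7.5 kcal/mol, and the lower barrier is the ethoxy member's.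

Going from electronic energy to free energy, the barrier of the trifluoromethyl member moves by -1.9 kcal/mol, that of the ethoxy member by -1.1 kcal/mol; with its sign, as the ethoxy member's barrier less the trifluoromethyl member's, the gap reads -8.3 kcal/mol and then -7.5 kcal/mol: a move of 0.8 kcal/mol.

Taking the counted pairs of the class together, 263 pairs of 242 reactions, a gap moves by 0.2 kcal/mol in the median where a barrier moves by 1.6 kcal/mol (sizes alone), and by 0.7 kcal/mol or less in eight pairs of ten; counted over the 160 pairs whose gap is called in electronic energy: the same order in free energy in 150, the other order in none, too close to call in 10; this pair is among those counted.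

Turning to a further pair of the class, carry the gap over from electronic energy to free energy unchanged and allow 0.7 kcal/mol, which covers eight cases of ten; against a gap's 0.2 kcal/mol, a barrier's own median move is 1.6 kcal/mol: twice as much or more; what is counted is what the change of the kind of energy does to a pair's gap, not the error of the harmonic treatment.

With 0.8 kcal/mol, the move of this pair's gap lies beyond the allowance of 0.7 kcal/mol; the pair's order holds: the ethoxy member has the lower barrier in electronic energy and in free energy.

How often such an estimate holds was counted on some computed cases of the class; for further cases it may hold less often.

Outside that comparison, on the same geometries, the more reliable ωB97M-V/def2-TZVP gives electronic barriers of 33.2 kcal/mol for the trifluoromethyl member and 25.4 kcal/mol for the ethoxy member.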